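Take a look with me at the two molecules on your page, `[CH2:7]=[C:8]=O` and `[O:3]=[C:5]=CC(F)(F)F`. What sits on the reacting atoms? In `[CH2:7]=[C:8]=O`, C7 is a methylene end with a double bond to C8, and C8 carries its oxygen through a second double bond. In the partner, C5 has a double bond to O3 on one side and, on the other, a double bond to a carbon that holds one hydrogen and the trifluoromethyl group. That group stands next to C5, and C7 carries hydrogens alone.

Now the product, `O=[C:8]1[CH2:7]/[C:5](=C\C(F)(F)F)[O:3]1`. What has changed? C7-C5 is a new bond and C8-O3 is a new bond, and the atoms C7, C8, O3 and C5 make a ring of four. C7-C8 drops to a single bond, and C5-O3 drops to a single bond. C8 keeps an oxygen outside the ring, and C5 keeps a double bond to the carbon with the trifluoromethyl group. As drawn, from left to right, this step is a [2+2] cycloaddition of two ketenes to a 4-alkylidene beta-lactone (the diketene type).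

Where does the calculation come in? The saddle point and the minima on both sides were optimised at B3LYP-D3(BJ)/def2-SVP, and every other level you meet here is a single point on those structures. How high is the barrier, and how far does the number differ from level to level? The level is B3LYP-D3(BJ)/def2-SVP in the gas phase and the energies are given in electronic energy, unless something else is named; a barrier is counted from the separated molecules.

We begin with a 14.1 kcal/mol barrier in electronic energy above the separated molecules at B3LYP-D3(BJ)/def2-SVP in the gas phase. What comes with a second basis set for the same functional? The calculation gives a 12.3 kcal/mol barrier in electronic energy above the separated molecules at B3LYP-D3(BJ)/6-31G(d)//B3LYP-D3(BJ)/def2-SVP in the gas phase. Now keep the basis set and take another functional: here you find an 11.2 kcal/mol barrier in electronic energy above the separated molecules at PBE0-D3(BJ)/def2-SVP//B3LYP-D3(BJ)/def2-SVP in the gas phase. Last comes a level that differs in both, and it yields a 14.2 kcal/mol barrier in electronic energy above the separated molecules at M06-2X/6-311+G(d,p)//B3LYP-D3(BJ)/def2-SVP in the gas phase.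

Now the reaction energies, level by level in the same order. We begin with a -28.7 kcal/mol reaction energy in electronic energy between the separate, relaxed molecules of the two sides at B3LYP-D3(BJ)/def2-SVP in the gas phase. Next stands a -31.2 kcal/mol reaction energy in electronic energy between the separate, relaxed molecules of the two sides at B3LYP-D3(BJ)/6-31G(d)//B3LYP-D3(BJ)/def2-SVP in the gas phase. The third entry is a -36.1 kcal/mol reaction energy in electronic energy between the separate, relaxed molecules of the two sides at PBE0-D3(BJ)/def2-SVP//B3LYP-D3(BJ)/def2-SVP in the gas phase. The fourth is a -27.3 kcal/mol reaction energy in electronic energy between the separate, relaxed molecules of the two sides at M06-2X/6-311+G(d,p)//B3LYP-D3(BJ)/def2-SVP in the gas phase.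

How far does each barrier lie from the one at the level of the geometry? Go through them in the same order. Set against B3LYP-D3(BJ)/def2-SVP, B3LYP-D3(BJ)/6-31G(d)//B3LYP-D3(BJ)/def2-SVP lowers the barrier, counted from the separated molecules, by 1.8 kcal/mol, both in electronic energy in the gas phase. Then, with the second functional, set against B3LYP-D3(BJ)/def2-SVP, PBE0-D3(BJ)/def2-SVP//B3LYP-D3(BJ)/def2-SVP lowers the barrier, counted from the separated molecules, by 3.0 kcal/mol, both in electronic energy in the gas phase. Finally, set against B3LYP-D3(BJ)/def2-SVP, M06-2X/6-311+G(d,p)//B3LYP-D3(BJ)/def2-SVP moves the barrier, counted from the separated molecules, by 0.1 kcal/mol, which counts as about the same, both in electronic energy in the gas phase.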